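`C[C:3](=O)[CH:9](N)[C:2](N)=[O:1]`

Two bonds carry this rearrangement: C3-O1 forms and C3-C9 breaks. The starting material is `C[C:3](=O)[CH:9](N)[C:2](N)=[O:1]`, and what comes out is `C[C:3](=O)[O:1]/[C:2](N)=[CH:9]\N`. In plain terms, the acetyl group lets go of the central carbon C9 and ends up on the amide oxygen O1. C3 is the acetyl carbonyl carbon; it keeps its methyl group and its own oxygen throughout. C9 carries an amino group and a hydrogen, and it is joined to the amide carbon C2. O1 is the oxygen on C2.

Two further bonds adjust in the drawing. C2-O1 drops to a single bond, and C2-C9 rises to a double bond. The amide thus turns into an enol-type ester with an amino group at each end of the new double bond.

Now look at which atoms have to talk to each other. C3 moves from C9 to O1, and C9 and O1 are both attached to C2. The reacting atoms C3, C9, C2 and O1 therefore make a ring of four atoms at the transition state.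

That leaves several things open. How high is the climb for an acetyl shift through such a ring? Where on the way does the top lie? Does the acetyl carbon hold on to C9 until the oxygen has taken hold of it, or does it let go beforehand? And where does the energy stand once the acetyl group has arrived on oxygen?

Some conventions are needed for the walk along the path. For energies, unless something else is named, an energy here is an electronic energy at B3LYP-D3(BJ)/def2-SVP in the gas phase, and a barrier is counted from the minimum at the reactant end of the path. For the bonding, the charges are IAO charges and the bond orders are of Wiberg's kind, in the IAO basis.

The place to look is the top of the hill, with an eye on how C3 is held between its old partner C9 and its new partner O1. In the calculation, 49% into the stretch of the path in which the bonds change, the electronic energy at B3LYP-D3(BJ)/def2-SVP in the gas phase stands at 61.6 kcal/mol above the minimum at the reactant end of the path; C3-O1 is 1.94 Å long (bond order 0.32), C3-C9 is 2.38 Å long (0.24). As for the position of the saddle point, the transition state comes at 49% of the stretch of the path in which the bonds change.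

The climb itself comes out as a barrier in electronic energy above the minimum at the reactant end of the path at B3LYP-D3(BJ)/def2-SVP in the gas phase that comes to 61.6 kcal/mol. A single-point energy on the same geometry gives a barrier in electronic energy above the minimum at the reactant end of the path at ωB97M-V/def2-TZVP//B3LYP-D3(BJ)/def2-SVP in the gas phase that comes to 65.0 kcal/mol.

Next comes the question of sequence for the two bonds at C3. Followed over the whole stretch, along the path C3-C9 changes before C3-O1. Each bond has its own midpoint: C3-C9 reaches half of its change at 31% of the stretch of the path in which the bonds change, and C3-O1 reaches half of its change at 59% of that stretch.

What remains is the product end, where the thing to check is the distance of the acetyl carbon from C9, its grip on O1, and the energy of the enol ester against the keto amide we started from. The computed path shows that 99% into the stretch of the path in which the bonds change, the electronic energy at B3LYP-D3(BJ)/def2-SVP in the gas phase stands at 29.1 kcal/mol above the minimum at the reactant end of the path; C3-O1 is 1.40 Å long (bond order 0.95), C3-C9 is 2.97 Å long (0.01).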